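`Fc1cccc(/[CH:3]=[S+:4]/[O-:6])c1.CS[CH:9]=[CH2:2]`

How far along its path does the saddle point of this step lie, how does that go with the reaction energy, and does the step go with its class?

The ring of atoms in which the bonds change consists of C3, S4, O6, C9 and C2, five atoms at the saddle point, in the reaction `Fc1cccc(/[CH:3]=[S+:4]/[O-:6])c1.CS[CH:9]=[CH2:2]>>CS[C@@H:9]1[O:6][S:4][C@H:3](c2cccc(F)c2)[CH2:2]1`. The transition state has the endo shape. The step drawn here, read from left to right, is a 1,3-dipolar cycloaddition of a sulfine (a thiocarbonyl oxide) to an alkene.

The sulfine is `[O-:6]/[S+:4]=[CH:3]/c1cccc(F)c1`. In it C3 is joined to S4 by a double bond, S4 carries the formal positive charge, and O6, bonded to S4, carries the formal negative charge. C3 bears one hydrogen and a phenyl ring with a fluorine at its meta position, so the aryl group sits directly on a reacting atom. The alkene is `[CH2:2]=[CH:9]SC`, with its double bond between C2 and C9. C2 is a methylene end with no substituent. C9 bears one hydrogen and a methylthio group, whose sulfur is bonded directly to C9.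

Two bonds form. The new bond C3-C2 joins the aryl-bearing carbon to the methylene end, and the new bond O6-C9 joins the oxygen to the carbon with the methylthio group. No bond breaks. C3-S4 drops to a single bond, and C2-C9 drops to a single bond. Between O6 and S4 the drawn structures show a single bond on both sides, and the formal charges of the sulfine are gone from the product as drawn.

The product is `CS[C@H:9]1[CH2:2][C@@H:3](c2cccc(F)c2)[S:4][O:6]1`. Its ring runs from C9 through O6, S4, C3 and C2 back to C9. S4 now has O6 and C3 as its neighbours. C3 keeps its hydrogen and its aryl group, C2 is a methylene group linking C3 and C9, and C9 carries O6, its hydrogen and the methylthio group. The aryl group and the methylthio group therefore stand on the two ring carbons flanking C2, and C3 and C9 are both stereocentres as drawn.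

How far a bond has come means the share that it has made of its change in Wiberg bond order between the path's two ends; energies are electronic, at B3LYP-D3(BJ)/def2-SVP, in the gas phase, counted from the complex of the two partners.

This step's barrier is 10.9 kcal/mol and its reaction energy -32.2 kcal/mol.

The saddle point in numbers: C3-C2 2.01 Å (bond order 0.52) and O6-C9 2.52 Å (bond order 0.20).

The 299 steps of its class, computed alike, have a median of 37% for how far the two forming bonds have come at the saddle point, and eight of ten lie between 33% and 39%; here it is 36% on the mean: this step lies inside that span.

Up to a reaction energy of -30.6 kcal/mol, their median, these steps make up the more downhill half, with saddle points at a median of 36%; the other half at 38%: in this class the bonds have come less far at the saddle points of the more downhill steps; this step is of the more downhill half.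

Beside two other classes computed alike, from the most downhill on, each with its median reaction energy and the median of how far the bonds have come at its saddle points: a 1,3-dipolar cycloaddition of an azimine to an alkyne, 158 steps: -51.5 kcal/mol, 30%; this step's class, 299 steps: -30.6 kcal/mol, 37%; an electrocyclic ring opening of a cyclobutene, 210 steps: -9.5 kcal/mol, 45%.

In this step's class the bonds have come within 4 points of the class's median in eight of ten or more of the steps: so much to allow for on a next step of the class; less far the more downhill that next step is. At the more reliable ωB97M-V/def2-TZVP the median reaction energy for this step's class would be about -27 kcal/mol in place of -30.6 kcal/mol.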